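Start with what hangs on the reacting atoms in `Br[C:2]([CH:6]=[CH2:7])=[CH2:9].CC/[CH:8]=[N:3]/C>>CC[C@H:8]1[CH2:7][CH:6]=[C:2](Br)[CH2:9][N:3]1C`. C2 carries the bromine, and it stands between C6 and the terminal methylene carbon C9. C7 is the other end of the four-carbon unit, a methylene as well. On the other molecule, C8 carries an ethyl group and one hydrogen, and N3 carries a methyl group.

As drawn, from left to right, this step is a hetero-Diels-Alder reaction of a diene with a heterodienophile.

Reading the drawing across the arrow, C7-C8 forms and C9-N3 forms. C8-N3 drops to a single bond, C7-C6 drops to a single bond, C2-C9 drops to a single bond, and C6-C2 rises to a double bond. The product is a ring of six atoms, with the bromine still on C2.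

How hard should that be from the structures alone? The forecaster reasoned that a neutral imine would be a poor partner without a Lewis acid or an electron-withdrawing group on nitrogen. It thought the lone methyl group on N3 would raise the barrier. The forecaster expected the bromine on C2 to polarise the diene only mildly. It concluded that two such unactivated partners should react with reluctance. For the energy released, the forecaster reasoned that trading two pi bonds for two new sigma bonds would pay well. It expected the payoff to be smaller than in an all-carbon case, but mistakenly put that down to a weaker carbon-nitrogen pi bond: that pi bond is lost in this step, so a weaker one would make the payoff larger.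

Now to the calculation: the level is ωB97M-V/def2-TZVP//B3LYP-D3(BJ)/def2-SVP in the gas phase, the energies are given in electronic energy and a barrier is counted from the separated molecules, unless something else is named. The transition state computed for this step is the endo one; the exo one lies lower in energy. This step faces a barrier that comes to 26.6 kcal/mol in electronic energy above the separated molecules at ωB97M-V/def2-TZVP//B3LYP-D3(BJ)/def2-SVP in the gas phase. On that height, the blind forecast of 28.0 kcal/mol for the barrier in electronic energy above the separated molecules at ωB97M-V/def2-TZVP//B3LYP-D3(BJ)/def2-SVP in the gas phase proved 1.4 kcal/mol too high, which counts as a hit.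

That figure is one kind of energy among several. Zero-point energy comes on next, and the step shows a barrier that comes to 28.7 kcal/mol in electronic energy with zero-point energy above the separated molecules at ωB97M-V/def2-TZVP//B3LYP-D3(BJ)/def2-SVP in the gas phase. The free energy of activation is the difference in free energy between the saddle point and the separated molecules, the quantity a rate depends on. With the harmonic treatment the step has a barrier that comes to 42.2 kcal/mol in free energy (harmonic, 1 atm) above the separated molecules at ωB97M-V/def2-TZVP//B3LYP-D3(BJ)/def2-SVP in the gas phase. A change of standard state gives a barrier that comes to 40.3 kcal/mol in free energy (harmonic, 1 M) above the separated molecules at ωB97M-V/def2-TZVP//B3LYP-D3(BJ)/def2-SVP in the gas phase. Low modes handled after Grimme bring a barrier that comes to 40.7 kcal/mol in free energy (low modes after Grimme, 1 M) above the separated molecules at ωB97M-V/def2-TZVP//B3LYP-D3(BJ)/def2-SVP in the gas phase.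

Now the method changes. The barrier in electronic energy above the separated molecules in the gas phase, always with the saddle point and the minima on both sides as optimised at B3LYP-D3(BJ)/def2-SVP, comes to 20.6 kcal/mol at B3LYP-D3(BJ)/def2-SVP, 25.8 kcal/mol at M06-2X/def2-TZVP, 18.6 kcal/mol at PBE0-D3(BJ)/def2-SVP, 21.3 kcal/mol at PBE0-D3(BJ)/def2-TZVP and 26.6 kcal/mol at ωB97M-V/def2-TZVP. Taking one method by itself, set against B3LYP-D3(BJ)/def2-SVP, M06-2X/def2-TZVP//B3LYP-D3(BJ)/def2-SVP raises the barrier, counted from the separated molecules, by 5.2 kcal/mol; both barriers are in electronic energy in the gas phase.

Continuum solvent comes last. Going from the gas phase to the SMD (solvation model based on density) continuum model of acetonitrile at B3LYP-D3(BJ)/def2-SVP, in electronic energy, moves the barrier, counted from the separated molecules, by 0.0 kcal/mol: the two values count as about the same.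

The step leads to a reaction energy that comes to -32.8 kcal/mol in electronic energy between the minima at the two ends of the path at ωB97M-V/def2-TZVP//B3LYP-D3(BJ)/def2-SVP in the gas phase. The blind forecast of -30.0 kcal/mol for the reaction energy in electronic energy between the separate, relaxed molecules of the two sides at ωB97M-V/def2-TZVP//B3LYP-D3(BJ)/def2-SVP in the gas phase proved 4.1 kcal/mol too high.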